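The forecaster pictured a four-centre exchange as soon as it saw the two structures. I want to retell that thought and then hold it against the calculation.

I write down what I have. The reactants are `NC(=O)O` and `[H]/N=N/C=C`. The labelled reaction is `N[C:5](O)=[O:2].[H]/N=[N:4]/[CH:7]=C>>[H]/N=[N:4]/[C@@:5](N)(O)[O:2][CH:7]=C`. The product is one molecule. I read the bonds off the drawing. C5-N4 forms. O2-C7 forms. C7-N4 breaks. The carbonyl bond C5-O2 drops to a single bond. The four reacting atoms C5, O2, C7 and N4 make a ring of four at the saddle point.

Now the reasoning of the forecaster. The forecaster held that such a small ring would be an unfavourable arrangement for a thermal exchange of this kind. It reasoned that the amino and hydroxy groups would feed lone-pair density into the carbonyl, so that the carbonyl carbon should be a poor target for nitrogen. The forecaster judged the azo nitrogen to be only a weak nucleophile. It thought the vinyl group would give the vinylic carbon some help with partial charge, but it expected that help to be slight. The forecaster argued that a carbonyl double bond would be traded for two single bonds, so that the product should lie above the reactants. On the barrier, the forecaster expected a demanding climb with little polar assistance. On the geometry, the forecaster expected the new bond from carbon to nitrogen to be partly made while the old bond to the vinylic carbon would be stretched and still present. It guessed the forming bond to be the longer of the two. The forecaster concluded that the transition state would be central.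

I turn to the geometry. The saddle point shows 1.57 Å for C5-N4 and 1.77 Å for O2-C7 and 1.77 Å for C7-N4 at the transition state.

Next I ask how far each bond has changed. A word on terms: by bond order is meant the Wiberg bond order in the IAO basis, by charge the IAO charge, at B3LYP-D3(BJ)/def2-SVP on the data set's geometries. The new bond to nitrogen has a C5-N4 bond order of 0.75 at the transition state, and the old bond to nitrogen has a C7-N4 bond order of 0.58. For the two forming bonds, the bond order of O2-C7 at the transition state, 0.51, is smaller than that of C5-N4, 0.75. The carbonyl bond keeps a C5-O2 bond order of 1.10 at the transition state. On how far each has come: C5-N4 has made 80% of its change in bond order, and O2-C7 has made 50% of its change in bond order. For the breaking bond, C7-N4 has made 50% of its change in bond order. Over all three, the three forming and breaking bonds have made 60% of their change in bond order on average.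

Now I need energies. The convention is this: barriers are counted from the separate reactants, each as the data set optimised it on its own; unless something else is named they are given in electronic energy, in the gas phase, at B3LYP-D3/TZVP. The energies are the RGD1 data set's own, at B3LYP-D3/TZVP; the set assigned the saddle point to this reaction with a trained classifier and reports no path followed from it at a DFT level; bond orders and charges are ours, at B3LYP-D3(BJ)/def2-SVP on the data set's geometries. The calculation gives a barrier of 66.6 kcal/mol in electronic energy at B3LYP-D3/TZVP in the gas phase (above the separate reactants, each as the data set optimised it on its own). For the two sides it gives a reaction energy of 9.9 kcal/mol in electronic energy at B3LYP-D3/TZVP in the gas phase (between the molecules of the two sides, each as the data set optimised it on its own). For the back reaction it gives a reverse barrier of 56.7 kcal/mol in electronic energy at B3LYP-D3/TZVP in the gas phase (above the product as the data set optimised it on its own).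

I go through the verdicts one at a time. On the height: the blind forecast of 46.0 kcal/mol for the barrier in electronic energy at B3LYP-D3/TZVP in the gas phase (above the separate reactants, each as the data set optimised it on its own) came out 20.6 kcal/mol too low. On the forming bond: the blind forecast of 2.00 Å for C5-N4 at the transition state came out 0.43 Å too long. On the breaking bond: the forecast of 1.85 Å for C7-N4 came out 0.08 Å too long, which counts as a hit. On the look of the saddle point: the blind forecast that the transition state would be central does not hold: this is a late transition state.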